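On first seeing the two structures, the forecaster thought of a methyl group sliding from one carbon to its neighbour while a small ring opens. Let us set the scene so that you can follow that thought. The reactant is `O=C1[C@@H]2[CH2:7][C@:9]2([CH3:2])[O:6]1`, and the product is `O=C1[C@H]([CH2:7][CH3:2])[C-:9]=[O+:6]1`. In the reactant a three-membered carbon ring shares an edge with a four-membered lactone ring. C9 lies on that shared edge, and it carries the methyl carbon C2 and the ring oxygen O6. C7 is the methylene corner of the small ring. What has to happen? C2-C9 breaks, C9-C7 breaks, and C2-C7 forms. In the product as drawn, C9 keeps only two neighbours, one of them O6, and an ethyl group hangs on the ring carbon next to it.

How did the forecaster go on from there? The forecaster reasoned that C9 would end as a divalent carbon supported only by the neighbouring oxygen. It reasoned that such a product should lie high in energy, so that the transition state should look like the product and come late. The forecaster argued that giving up two sigma bonds at one carbon in a single move should be costly. It pictured the methyl group passing through a bridging position where it would be bonded well to neither carbon, and it expected no help from any pi system. The forecaster concluded that the barrier should stand above that of ordinary sigmatropic shifts. For the geometry, the forecaster thought that a bridging methyl group should keep the usual distance of such a group from the carbon it is approaching. The ring bond C9-C7 was expected to be almost gone by then, and the forecaster assumed that it should be stretched beyond the arriving methyl contact.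

Now you turn to the calculation, and geometry comes before energy. Start with the bond that carries the methyl group to its new home. The optimised saddle point has C2-C7 measuring 1.94 Å at the transition state, against C2-C7 measuring 1.53 Å at the product end of the path. The blind forecast of 2.05 Å for C2-C7 at the transition state is 0.11 Å longer than the calculated value and counts as a hit. What about the ring bond? It begins as C9-C7 measuring 1.48 Å at the reactant end of the path, and the saddle point shows C9-C7 measuring 1.95 Å at the transition state. For this distance, the forecast of 2.25 Å for C9-C7 is 0.30 Å longer than the calculated value. The third side of the triangle is the old methyl bond, which starts as C2-C9 measuring 1.49 Å at the reactant end of the path and appears as C2-C9 measuring 1.88 Å at the transition state. You can see that C2, C7 and C9 make up a three-membered ring at this point, with O6 standing outside it.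

How much bonding is left along each side? A word on definitions: bond orders are Wiberg bond orders in the IAO basis and charges are IAO charges. The computed structure carries a bond order of 0.51 for C2-C7 at the transition state, a bond order of 0.55 for C2-C9 and a bond order of 0.43 for C9-C7. Turned into progress, C2-C7 stands at 49% of its change in bond order, and C2-C9 stands at 47% of its change in bond order. For the ring bond, C9-C7 stands at 57% of its change in bond order. Over the whole triangle, on average the three forming and breaking bonds stand at 51% of their change in bond order. Where on the path does the saddle point then lie? The blind forecast that the transition state would be late does not hold: the transition state is central.

That leaves the energies, and you need the convention for them: energies are given in electronic energy at B3LYP-D3(BJ)/def2-SVP in the gas phase, unless something else is named, and a barrier is counted from the minimum at the reactant end of the path. Look at the two ends of the path, where the calculation finds a reaction energy of 40.1 kcal/mol in electronic energy between the minima at the two ends of the path at B3LYP-D3(BJ)/def2-SVP in the gas phase. How high is the pass between them? The climb comes out as a barrier in electronic energy above the minimum at the reactant end of the path at B3LYP-D3(BJ)/def2-SVP in the gas phase that comes to 93.1 kcal/mol. On that height, the blind forecast of 62.0 kcal/mol for the barrier in electronic energy above the minimum at the reactant end of the path at B3LYP-D3(BJ)/def2-SVP in the gas phase lies 31.1 kcal/mol under the calculated value.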